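In `c1cc([CH2:4]/[CH:5]=[CH:3]\[CH:6]=[CH:8]/[CH:9]=[CH2:10])co1>>c1cc(/[CH:4]=[CH:5]/[CH:3]=[CH:6]\[CH:8]=[CH:9]/[CH3:10])co1`, the bond H4-C4 breaks and the bond H4-C10 forms. Along the chain, C4-C5 rises to a double bond, C3-C6 rises to a double bond and C8-C9 rises to a double bond, while C5-C3 drops to a single bond, C6-C8 drops to a single bond and C9-C10 drops to a single bond. The five-membered ring with its oxygen atom is drawn alike on both sides. As drawn, from left to right, this step is a [1,7]-sigmatropic hydrogen shift.

What has to be known before anyone quotes a barrier for this shift? Which kind of energy is meant, from which zero is it counted, and with which method? How far does each of those choices move the number? The level is ωB97M-V/def2-TZVP//B3LYP-D3(BJ)/def2-SVP in the gas phase and the energies are given in electronic energy, unless something else is named; a barrier is counted from the reactant at its lowest located minimum. For the transfer of H4, the calculation arrives at a 26.0 kcal/mol barrier in electronic energy above the reactant at its lowest located minimum at ωB97M-V/def2-TZVP//B3LYP-D3(BJ)/def2-SVP in the gas phase.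

A sceptic asks next what that bare figure leaves out. What happens once zero-point energy is counted? The step then stands at a 23.4 kcal/mol barrier in electronic energy with zero-point energy above the reactant at its lowest located minimum at ωB97M-V/def2-TZVP//B3LYP-D3(BJ)/def2-SVP in the gas phase. The next quantity is the heat taken up at constant pressure on the way from the reactant to the saddle point. Its value for this shift is a 22.5 kcal/mol barrier in enthalpy above the reactant at its lowest located minimum at ωB97M-V/def2-TZVP//B3LYP-D3(BJ)/def2-SVP in the gas phase.

What of the free energy? The calculation returns a 25.6 kcal/mol barrier in free energy (harmonic, 1 atm) above the reactant at its lowest located minimum at ωB97M-V/def2-TZVP//B3LYP-D3(BJ)/def2-SVP in the gas phase. That figure treats every low mode as a harmonic vibration, and the treatment of those modes is itself a choice. With the other treatment, the step stands at a 24.7 kcal/mol barrier in free energy (low modes after Grimme, 1 atm) above the reactant at its lowest located minimum at ωB97M-V/def2-TZVP//B3LYP-D3(BJ)/def2-SVP in the gas phase. What does the standard state contribute? Recounted on the other standard state, the two treatments come to a 25.6 kcal/mol barrier in free energy (harmonic, 1 M) above the reactant at its lowest located minimum at ωB97M-V/def2-TZVP//B3LYP-D3(BJ)/def2-SVP in the gas phase and a 24.7 kcal/mol barrier in free energy (low modes after Grimme, 1 M) above the reactant at its lowest located minimum at ωB97M-V/def2-TZVP//B3LYP-D3(BJ)/def2-SVP in the gas phase.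

The electronic part still comes from one method. What do other levels return on the same structures? With the saddle point and the minima on both sides kept as optimised at B3LYP-D3(BJ)/def2-SVP, the barrier in electronic energy above the reactant at its lowest located minimum in the gas phase comes to 18.8 kcal/mol at B3LYP-D3(BJ)/def2-SVP, 23.1 kcal/mol at M06-2X/6-31G(d), 19.1 kcal/mol at PBE0-D3(BJ)/def2-TZVP, 23.8 kcal/mol at ωB97X-D/def2-TZVP and 26.0 kcal/mol at ωB97M-V/def2-TZVP. How far does each move from the level that supplied the geometries? In electronic energy in the gas phase, the change from B3LYP-D3(BJ)/def2-SVP to M06-2X/6-31G(d)//B3LYP-D3(BJ)/def2-SVP raises the barrier, counted from the reactant at its lowest located minimum, by 4.3 kcal/mol. Next in the series, in electronic energy in the gas phase, the change from B3LYP-D3(BJ)/def2-SVP to PBE0-D3(BJ)/def2-TZVP//B3LYP-D3(BJ)/def2-SVP moves the barrier, counted from the reactant at its lowest located minimum, by 0.3 kcal/mol, which counts as about the same. Then, in electronic energy in the gas phase, the change from B3LYP-D3(BJ)/def2-SVP to ωB97X-D/def2-TZVP//B3LYP-D3(BJ)/def2-SVP raises the barrier, counted from the reactant at its lowest located minimum, by 5.0 kcal/mol.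

Where does the shift of H4 lead? The step shows a reaction energy in electronic energy between the minima at the two ends of the path at B3LYP-D3(BJ)/def2-SVP in the gas phase that comes to -7.3 kcal/mol. The path also has a reaction energy in electronic energy between the minima at the two ends of the path at ωB97M-V/def2-TZVP//B3LYP-D3(BJ)/def2-SVP in the gas phase that comes to -4.6 kcal/mol.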